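`[H]/[N:8]=[CH:5]\[C:4](=C)[CH:9](O)[OH:3]`

Student: How high is the barrier of this fragmentation, and how does the number depend on the level at which it is evaluated?

Tutor: Start with the ring of atoms in which the bonds change. At the saddle point the reacting atoms form a ring of six: N8, C5, C4, C9, O3 and H3. You can trace it in the labelled reactant `[H]/[N:8]=[CH:5]\[C:4](=C)[CH:9](O)[OH:3]`. C4 carries the imine carbon C5 on one side and the diol carbon C9 on the other. C9 holds the hydroxyl oxygen O3, and O3 holds H3.

Now read the changes around that ring. The O3-H3 bond breaks and the N8-H3 bond forms, so the hydrogen passes from oxygen to nitrogen. The C9-C4 bond breaks, and that cuts the molecule into two parts. C9-O3 rises to a double bond, which gives `O=CO`. C4-C5 rises to a double bond and C5-N8 drops to a single bond, which leaves `C=C=CN`, an allene that bears an amino group.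

The saddle point and the minima on both sides of it were optimised at B3LYP-D3(BJ)/def2-SVP. The other levels are single points on those same structures. Three questions are open. How high is the barrier at each level? What does the dispersion term do to it? Which way, and by how much, does the barrier shift at the remaining level?

Before any energy, the convention: barriers are counted from the minimum at the reactant end of the path; unless something else is named they are given in electronic energy, in the gas phase, at B3LYP-D3(BJ)/def2-SVP.

For the barriers themselves, with the saddle point and the minima on both sides kept as optimised at B3LYP-D3(BJ)/def2-SVP, the barrier in electronic energy above the minimum at the reactant end of the path in the gas phase comes to 45.0 kcal/mol at B3LYP-D3(BJ)/def2-SVP, 45.2 kcal/mol at B3LYP/def2-SVP and 49.9 kcal/mol at ωB97M-V/def2-TZVP.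

Now the reaction energies. For the first of the three levels the calculation finds an 8.7 kcal/mol reaction energy in electronic energy between the minima at the two ends of the path at B3LYP-D3(BJ)/def2-SVP in the gas phase. Next comes a 6.0 kcal/mol reaction energy in electronic energy between the minima at the two ends of the path at B3LYP/def2-SVP//B3LYP-D3(BJ)/def2-SVP in the gas phase. The third value is an 11.8 kcal/mol reaction energy in electronic energy between the minima at the two ends of the path at ωB97M-V/def2-TZVP//B3LYP-D3(BJ)/def2-SVP in the gas phase.

Now the shifts of the barrier. As for dispersion, at B3LYP-D3(BJ)/def2-SVP, in electronic energy, the D3(BJ) dispersion term moves the barrier, counted from the minimum at the reactant end of the path, by 0.2 kcal/mol, which counts as about the same. As for the other level, going from B3LYP-D3(BJ)/def2-SVP to ωB97M-V/def2-TZVP//B3LYP-D3(BJ)/def2-SVP, in electronic energy in the gas phase, raises the barrier, counted from the minimum at the reactant end of the path, by 4.9 kcal/mol.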